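Picture yourself with the two structures and nothing but the drawing in hand. To the forecaster, the dinitrogen molecule should be about the worst partner one could pick for an addition. It reasoned that the triple bond would be very strong, that its lone pairs would give poorly and that its empty orbitals would accept poorly. The forecaster thought that the alcohol would bring a strong bond between oxygen and hydrogen and an oxygen of limited nucleophilic power. It reasoned that the second hydroxyl group would sit too remote to help. The forecaster judged that trading these bonds for a double bond between the nitrogens, a nitrogen-hydrogen bond and a weak nitrogen-oxygen single bond would cost a great deal of energy, so it expected a transition state that looks like the product. It also expected the ring of four reacting atoms to add to the cost, since the hydrogen would have to bridge the oxygen and one nitrogen while that oxygen is itself joining the other nitrogen. From all this the forecaster concluded that the barrier would be very high, that the distance from nitrogen to hydrogen would already be close to a bond, and that the distance from oxygen to nitrogen would be on its way to the single bond yet still stretched.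

Now let us fix the names before any number appears. In what follows, partner A is `CC(C)([OH:7])CO`, which bears H7 and O7, and partner B is `[N:2]#[N:9]`, which bears N2 and N9. What must happen on the drawing? O7-H7 breaks, N9-H7 forms and O7-N2 forms, and the four atoms O7, H7, N9 and N2 make up the ring at the saddle point.

Where does the hydrogen sit at that saddle point? The optimised structure has an N9-H7 distance of 1.13 Å at the transition state, beside an N9-H7 distance of 1.04 Å at the product end of the path. On this length, the blind forecast of 1.30 Å for N9-H7 at the transition state came out 0.17 Å too long. You can see what the hydrogen has left by looking at the old bond, with an O7-H7 distance of 1.61 Å against an O7-H7 distance of 0.97 Å at the reactant end of the path.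

And the heavy-atom contact? Here the calculation finds an O7-N2 distance of 1.92 Å at the transition state, to be set beside an O7-N2 distance of 1.39 Å at the product end of the path. The blind forecast of 1.65 Å for O7-N2 at the transition state came out 0.27 Å too short.

Lengths are one way to look at it; bond orders are another. A word on definitions: charges are IAO charges and bond orders are Wiberg bond orders in the IAO basis, at B3LYP-D3(BJ)/def2-SVP. With that in place, O7-H7 has covered 75% of the way to its product bond order at the transition state, and N9-H7 has covered 74% of the way to its product bond order. For the third bond, O7-N2 has covered 52% of the way to its product bond order. Over the whole set, the three forming and breaking bonds have made 67% of their change in bond order on average. As to where the saddle point lies along the path, the blind forecast that the transition state would be late holds: this is a late transition state.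

Which motion carries the system over the top? The vibrational analysis shows a single imaginary frequency of 777i cm-1, and of the stretching of the three forming and breaking bonds in the imaginary mode, O7-H7 makes up 83%.

How high is the climb? You need the convention once: unless something else is named, an energy here is an electronic energy at ωB97M-V/def2-TZVP on geometries from B3LYP-D3(BJ)/def2-SVP in the gas phase, and a barrier is counted from the complex of the two partners. The product end lies at a reaction energy of 69.5 kcal/mol in electronic energy between the minima at the two ends of the path at ωB97M-V/def2-TZVP//B3LYP-D3(BJ)/def2-SVP in the gas phase. A split of the cost between the two molecules is available as well: the 96.9 kcal/mol of electronic energy to distort partner A, the 4.5 kcal/mol of electronic energy to distort partner B and the electronic interaction energy of -18.0 kcal/mol between them add up to the barrier of 83.4 kcal/mol in electronic energy above the separated molecules at B3LYP-D3(BJ)/def2-SVP in the gas phase. Counted from the complex, the climb comes out as a barrier in electronic energy above the complex of the two partners at ωB97M-V/def2-TZVP//B3LYP-D3(BJ)/def2-SVP in the gas phase that comes to 95.9 kcal/mol. Regarding that height, the blind forecast of 95.0 kcal/mol for the barrier in electronic energy above the complex of the two partners at ωB97M-V/def2-TZVP//B3LYP-D3(BJ)/def2-SVP in the gas phase came out 0.9 kcal/mol too low, which counts as a hit.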